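Study notes, for later, on `c1ccc(C[NH2+:5][BH3-:8])cc1.FC[CH:9]=[O:7]>>c1ccc(C[NH:5][BH2:8])cc1.FC[CH2:9][OH:7]`.

The forecaster pictured H8 moving from B8 to C9 while H5 moved from N5 to O7 in one concerted event. It reasoned that the two hydrogens had opposite polarity, with H8 hydridic and H5 protic. The forecaster thought such a charge-complementary transfer could avoid a separated ion pair. It concluded that the four bond changes could happen in one asynchronous event.

The substituent on the carbonyl came into the picture next. The forecaster reasoned that the fluoromethyl group would withdraw electron density from C9 and make that carbon more willing to take the hydride. It thought the same group would make the lone pairs of O7 less basic and slow the proton half slightly. The forecaster expected the hydride transfer to lead; it expected the proton transfer to lag. At the transition state the forming H8-C9 contact should therefore be fairly advanced, and the forming H5-O7 contact should be the longer of the two.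

For the height of the barrier the forecaster looked at the other end of the path. It reasoned that boron, having lost its hydride, would be stabilized by the lone pair on the adjacent nitrogen. The forecaster thought this would give the step a strong pull toward the products. It argued that this pull and the fluorine should keep the barrier in check, even with the entropic penalty of two molecules meeting. The forecaster judged the transition state to be central along the path.

Now the drawing itself. The step drawn here, read from left to right, is a transfer of two hydrogens from an amine borane to a carbonyl group. Partner A is `[BH3-:8][NH2+:5]Cc1ccccc1`, which bears H8, H5, N5 and B8, and partner B is `[O:7]=[CH:9]CF`, which bears O7 and C9. On the left, B8 carries three hydrogens and is bonded to N5, and N5 carries two hydrogens and the benzyl group. C9 carries one hydrogen and the fluoromethyl group and is double-bonded to O7. H5-O7 and H8-C9 are the new bonds, while H5-N5 and B8-H8 are lost. C9-O7 drops to a single bond, and on the right O7 and C9 belong to an alcohol.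

What does the saddle point look like? The optimised structure has a single imaginary frequency of 564i cm-1, and the path has a single stage. Which motions make up that mode? On the forming side, of the stretching of the four forming and breaking bonds in the imaginary mode, H8-C9 makes up 40%. Then, of the stretching of the four forming and breaking bonds in the imaginary mode, H5-O7 makes up 32%. On the breaking side, of the stretching of the four forming and breaking bonds in the imaginary mode, B8-H8 makes up 16%. The remaining bond: of the stretching of the four forming and breaking bonds in the imaginary mode, H5-N5 makes up 12%.

Lengths now, one contact at a time. At the carbon end the transition state structure has an H8-C9 distance of 1.37 Å at the transition state. The forecast of 1.40 Å for H8-C9 is 0.03 Å longer than the calculated value and counts as a hit. The path closes there with an H8-C9 distance of 1.11 Å at the product end of the path. At the oxygen end the saddle point shows an H5-O7 distance of 1.41 Å at the transition state. As for this contact, the forecast of 1.55 Å for H5-O7 is 0.14 Å longer than the calculated value. Its final value is an H5-O7 distance of 0.97 Å at the product end of the path. The breaking bonds start from an H5-N5 distance of 1.03 Å at the reactant end of the path and a B8-H8 distance of 1.23 Å. The saddle point has them at an H5-N5 distance of 1.12 Å at the transition state and a B8-H8 distance of 1.38 Å.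

Where does the electron density go? A note on the measures: the bond orders are of Wiberg's kind, in the IAO basis and the charges are IAO charges, at B3LYP-D3(BJ)/def2-SVP. At H8 the path opens with a charge of -0.06 e on H8 at the reactant end of the path and reaches a charge of 0.05 e on H8 at the transition state. At O7 it opens with a charge of -0.39 e on O7 at the reactant end of the path and reaches a charge of -0.57 e on O7 at the transition state. At B8 it opens with a charge of -0.36 e on B8 at the reactant end of the path and reaches a charge of -0.16 e on B8 at the transition state. Between the molecules, partner A has given up 0.31 e of charge at the transition state, and partner B has taken up 0.31 e of charge at the transition state. On the orbital side, the gap from the HOMO of partner B to the LUMO of partner A at B3LYP-D3(BJ)/def2-SVP, 6.5 eV, is larger than the gap from the HOMO of partner A to the LUMO of partner B at B3LYP-D3(BJ)/def2-SVP, 6.0 eV.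

How far has each bond come at the saddle point? The bond order of H5-O7 at the transition state, 0.26, is smaller than that of H8-C9, 0.44. The bond order of H5-N5 at the transition state, 0.63, is larger than that of B8-H8, 0.50. The two bonds between the heavy atoms stand at C9-O7 with a bond order of 1.37 at the transition state and B8-N5 with a bond order of 0.90. Counted as progress, H5-O7 has covered 26% of the way to its product bond order, and H5-N5 has covered 26% of the way to its product bond order. For the other pair, H8-C9 has covered 47% of the way to its product bond order, and B8-H8 has covered 49% of the way to its product bond order. On average the four forming and breaking bonds stand at 37% of their change in bond order. The blind forecast that the transition state would be central does not hold: this is an early transition state.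

That leaves the energies, and one convention to note down: unless something else is named, an energy here is a free energy (harmonic, 1 atm) at ωB97M-V/def2-TZVP on geometries from B3LYP-D3(BJ)/def2-SVP in the gas phase and a barrier is counted from the separated molecules. The step as a whole comes out with a -22.9 kcal/mol reaction energy in free energy (harmonic, 1 atm) between the separate, relaxed molecules of the two sides at ωB97M-V/def2-TZVP//B3LYP-D3(BJ)/def2-SVP in the gas phase. The climb comes out as a 15.9 kcal/mol barrier in free energy (harmonic, 1 atm) above the separated molecules at ωB97M-V/def2-TZVP//B3LYP-D3(BJ)/def2-SVP in the gas phase. The blind forecast of 22.0 kcal/mol for the barrier in free energy (harmonic, 1 atm) above the separated molecules at ωB97M-V/def2-TZVP//B3LYP-D3(BJ)/def2-SVP in the gas phase lies 6.1 kcal/mol over the calculated value.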